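Start with what sits where in the drawing: `Fc1cc(F)cc([C:2]#[N+:7][N-:5][C:9](C(F)(F)F)=[CH2:6])c1>>Fc1cc(F)cc([C:2]2=[N:7][N:5]=[C:9](C(F)(F)F)[CH2:6]2)c1`. C2 carries a phenyl ring with two fluorines and is triple-bonded to N7, which has the formal plus charge. Next along the chain, N5 has the formal minus charge and is joined to C9. C9 carries the trifluoromethyl group and is double-bonded to C6, a methylene end with two hydrogens.

As drawn, from left to right, this step is a 1,5-electrocyclisation of an N-vinyl nitrile imine. The product has a five-membered ring with two nitrogens side by side. One bond forms, C2-C6, which joins the two ends of the chain. On the way, C2-N7 drops to a double bond, N5-C9 rises to a double bond, and C9-C6 drops to a single bond.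

How close do the two end carbons have to come before the system commits to the ring? The optimised structure has C2-C6 measuring 2.38 Å at the transition state, against C2-C6 measuring 1.50 Å at the product end of the path. How much of the new bond is there at the top of the pass? By bond order is meant the Wiberg bond order in the IAO basis, by charge the IAO charge, at B3LYP-D3(BJ)/def2-SVP. C2-C6 has made 28% of its change in bond order at the transition state, with a bond order of 0.34 for C2-C6. Along the chain, the calculation has a bond order of 1.98 for C2-N7, a bond order of 1.33 for N5-C9 and a bond order of 1.53 for C9-C6. Where does that leave the saddle point between reactant and product? The saddle point is early.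

Does either end carbon give up electrons on the approach? Compare a charge of 0.07 e on C2 at the reactant end of the path with a charge of 0.07 e on C2 at the transition state. For the methylene end, compare a charge of -0.35 e on C6 at the reactant end of the path with a charge of -0.36 e on C6 at the transition state.

Is there anything to stop at on the way to the ring? The path has a single stage.

What does the climb cost, and where does the step finish? Unless something else is named, an energy here is an electronic energy at ωB97X-D/def2-SVP on geometries from B3LYP-D3(BJ)/def2-SVP in the gas phase and a barrier is counted from the reactant at its lowest located minimum. The calculation gives a barrier of 18.7 kcal/mol in electronic energy above the reactant at its lowest located minimum at ωB97X-D/def2-SVP//B3LYP-D3(BJ)/def2-SVP in the gas phase. The step ends with a reaction energy of -45.7 kcal/mol in electronic energy between the reactant and the product, each at its lowest located minimum at ωB97X-D/def2-SVP//B3LYP-D3(BJ)/def2-SVP in the gas phase.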